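`CC[C:2]#[N+:7][N-:5]C.Fc1ccc([C:8]#[CH:1])cc1>>CC[c:2]1[n:7][n:5](C)[c:8](-c2ccc(F)cc2)[cH:1]1`

`CC[C:2]#[N+:7][N-:5]C.C[Si](C)(C)[C:8]#[CH:1]>>CC[c:2]1[n:7][n:5](C)[c:8]([Si](C)(C)C)[cH:1]1`

The pair shown is made of two reactions of a single class: from left to right as drawn, a 1,3-dipolar cycloaddition of a nitrile imine to an alkyne each time.

The single change between the two structures is the group on C8: a 4-fluorophenyl group in the 4-fluorophenyl member, a trimethylsilyl group in the trimethylsilyl member. The left-hand side of each reaction holds two separate molecules. One of them is common to both members: a nitrile imine, a chain of the three atoms C2, N7 and N5. An ethyl group stands on C2, which is triple-bonded to N7, and N7 bears a formal positive charge; a methyl group stands on N5, which bears a formal negative charge. The other molecule is a terminal alkyne, whose triple bond C1-C8 joins C1, carrying hydrogen, to C8, carrying the group that varies. The right-hand side of each reaction holds one molecule, a pyrazole, whose five-membered ring runs C2, N7, N5, C8, C1. Two bonds are new on that side: C2-C1 and N5-C8. The triple bonds C2-N7 and C1-C8 are gone, and each of these atom pairs is a ring bond instead; the formal charges on N7 and N5 are gone as well. The varied group stands directly on C8, an atom whose bonds change, on both sides of each reaction. In the 4-fluorophenyl member a carbon of the benzene ring is attached to C8, and the fluorine stands further off, para to that attachment. In the trimethylsilyl member silicon is attached to C8.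

In the solvent model no structure is relaxed again: reactants and products stand as optimised in the gas phase; right-hand side less left-hand side, taken between the separate, relaxed molecules of the two sides: that is either member's reaction energy; which member has the lower, that is the more negative, reaction energy is said only for differences above 1.0 kcal/mol; only the medium changes; the reaction energies stay electronic and at B3LYP-D3(BJ)/def2-SVP. In the gas phase the reaction energy of the 4-fluorophenyl member is -110.4 kcal/mol and that of the trimethylsilyl member -106.4 kcal/mol, so that the 4-fluorophenyl member lies 4.0 kcal/mol lower. For the reaction energy in a conductor-like polarizable continuum model of toluene the calculation returns -109.3 kcal/mol for the 4-fluorophenyl member and -105.2 kcal/mol for the trimethylsilyl member: the 4-fluorophenyl member is lower in reaction energy by 4.1 kcal/mol. Run the trimethylsilyl member's reaction forwards and the 4-fluorophenyl member's backwards, on paper: the energy of that exchange is the trimethylsilyl member's reaction energy less the 4-fluorophenyl member's. Between the gas phase and the conductor-like model of toluene the shifts in reaction energy are +1.1 kcal/mol for the 4-fluorophenyl member, +1.2 kcal/mol for the trimethylsilyl member; with its sign, the difference is +4.0 kcal/mol before and +4.1 kcal/mol after the change, 0.1 kcal/mol apart. Within the class (114 counted pairs from 136 reactions), by size, reaction energies shift by 0.8 kcal/mol in the median and differences change by 0.3 kcal/mol; eight in ten differences change by no more than 0.7 kcal/mol; a lower member can be named in the gas phase in 87 pairs: in the conductor-like model of toluene the same member is lower in 83, the other in none, and the call is too close in 4; this pair was itself counted. For a pair of the class that was not counted, take the difference in the conductor-like model of toluene to be its value in the gas phase: within 0.7 kcal/mol of that value eight times out of ten; the lower member stays the lower in 83 of 87 pairs that can be ranked; single reaction energies are shifted at least twice as much, 0.8 kcal/mol against 0.3 kcal/mol in the median; the counts compare one setting with the other and give no verdict on the continuum model. The rule, applied to this pair, misses by 0.1 kcal/mol, within the 0.7 kcal/mol allowed; the ranking is the same both times: the 4-fluorophenyl member lies lower in the gas phase and in the conductor-like model of toluene.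

How often such an estimate holds was counted on some computed cases of the class; for further cases it may hold less often.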